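The bonds to be made in `[CH:3]#[N+:9][NH-:2].C/[CH:6]=[CH:4]/C#N>>C[C@@H:6]1[CH:3]=[N:9][NH:2][C@H:4]1C#N` are C3-C6 and N2-C4. C3-N9 drops from a triple to a double bond, C6-C4 drops from a double to a single bond, and N9-N2 is drawn single on both sides of the arrow.

As drawn, from left to right, this step is a 1,3-dipolar cycloaddition of a nitrile imine to an alkene.

What does the nitrile imine bring? `[CH:3]#[N+:9][NH-:2]` is a chain of three heavy atoms: C3, N9 and N2. C3 carries one hydrogen and is joined to N9 by a triple bond. N9 carries a positive formal charge and bears no hydrogen. N2 carries a negative formal charge and one hydrogen. The two formal charges cancel, and the molecule as a whole is neutral. C3 and N2 are the ends of the chain, and they take up the new bonds. Hydrogen is the only group on either of them.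

What does the alkene bring? `C/[CH:6]=[CH:4]/C#N` has its double bond between C6 and C4, and each of these two carbons carries one hydrogen. C6 bears a methyl group. C4 bears a cyano group. The two groups are drawn trans across the double bond. The triple bond of the cyano group stands unchanged in the product.

Which end meets which carbon? C3 is joined to C6, the carbon with the methyl group. N2 is joined to C4, the carbon with the cyano group. Each new bond thus links one end of the chain to one carbon of the double bond, so the methyl group stands on the ring atom next to C3 and the cyano group on the ring atom next to N2.

What stands at the end of the arrow? `C[C@@H:6]1[CH:3]=[N:9][NH:2][C@H:4]1C#N` is a neutral ring of five atoms, which run C3, N9, N2, C4, C6 around the ring. C3 keeps its hydrogen and has a double bond to N9. N2 keeps its hydrogen, and the formal charges are gone. C6 and C4 are drawn as stereocentres. Every atom of the two molecules is still present in the product.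

What lies between the two ends of the path? At the saddle point the reacting atoms C3, N9, N2, C4 and C6 form a ring of five atoms.

How far a bond has come means the share that it has made of its change in Wiberg bond order between the path's two ends; energies are electronic, at B3LYP-D3(BJ)/def2-SVP, in the gas phase, counted from the complex of the two partners. The barrier comes to 9.2 kcal/mol, the reaction energy to -49.8 kcal/mol. The saddle point has C3-C6 at 2.21 Å (bond order 0.32) and N2-C4 at 2.48 Å (bond order 0.20). There the two forming bonds have come 26% of their way on the mean; in its class, 273 steps computed alike, the median is 23% and eight of ten lie between 19% and 26%: this step lies at the upper edge of that span, within a point of its end. Of these steps the half with a reaction energy of -56.0 kcal/mol or under has its saddle points at a median of 22%, the other half at 25%: in this class the bonds have come less far at the saddle points of the more downhill steps; this step is of the less downhill half. The 87 classes computed alike, cut in three by their median reaction energies: in the most downhill third (-107.9 kcal/mol to -31.5 kcal/mol) the classes' saddle points lie at a median of 27%, in the middle third at 39%, in the third at the uphill end (-9.5 kcal/mol to +39.7 kcal/mol) at 51%; this step's class, at -56.0 kcal/mol, is of the first third; for related steps textbooks know this direction, the more downhill the earlier the saddle point, as the Hammond postulate. Eight of ten or more of the steps of this step's class keep within 4 points of its median; allow for as much on a next step of the class; less far the more downhill that next step is.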